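The forecaster could see the two drawn structures and the list of bonds that change. It could see no energy and no distance. The step as drawn is `COc1cc(C(=O)CCc2c(OC)c[c:4](OC)[cH:2][c:3]2[O:10][C:7](C)(C)[CH:1]=[CH2:6])ccc1O>>COC1=C(CCC(=O)c2ccc(O)c(OC)c2)[C:3](=[O:10])[C@H:2]([CH2:6][CH:1]=[C:7](C)C)[C:4](OC)=C1`. This is the Claisen rearrangement of an allyl aryl ether.

Read from the left, O10 joins the ring carbon C3 to C7. C7 carries two methyl groups and the vinyl group made up of C1 and C6. On one side of C3 stands C2, a ring carbon with a hydrogen, and next to C2 stands C4, which carries a methoxy group. The ring also carries a second methoxy group, and on the other side of C3 it carries the chain that runs to the ketone. In the product, C3 is a carbonyl carbon and C2 bears both its hydrogen and the new chain of C6, C1 and C7. C1 and C7 share a double bond there, and C1-C6 has dropped from a double to a single bond. So C6-C2 forms and C7-O10 breaks.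

The forecaster reasoned that the carbon-oxygen bond at the tertiary and allylic C7 would be weak. It expected positive charge on the C7-C1-C6 fragment to be well stabilised by the two methyl groups. The forecaster thought that the methoxy groups made the ring very electron-rich. It reasoned that the methoxy group on C4 made C2 strongly nucleophilic. The forecaster expected these effects to lower the barrier. It pictured a transition state that was loose and dissociative. The forecaster reasoned that the tertiary centre would let go easily and that C6 would form its bond late. It expected bond breaking to run ahead of bond formation. Both changing bonds should be long at that point, with the forming C6-C2 somewhat longer than the breaking C7-O10.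

Now for the height of the climb. A neural network potential named OrbMol v2 yielded structures and energies. Gas-phase electronic energy is meant, counted from the minimum on the reactant side. This step comes out with a barrier of 35.0 kcal/mol. The blind guess of 29.0 kcal/mol for the barrier lay 6.0 kcal/mol too low. The two sides of the step differ by a reaction energy that comes to 3.9 kcal/mol from the first minimum to the last. One initial conformer lies behind the barrier.

Next come the bonds themselves. Bond orders are Wiberg's, by GFN2-xTB. Around C2 the ring has C3-C2 with a bond order of 1.20 at the transition state and C2-C4 with a bond order of 1.23. The oxygen side has O10-C3 with a bond order of 1.41. The three-carbon chain has C1-C7 with a bond order of 1.37 and C6-C1 with a bond order of 1.51. The two bonds that form and break have C6-C2 with a bond order of 0.32 and C7-O10 with a bond order of 0.30.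

In distances, the product has C6-C2 at 1.56 Å at the end of the path. The saddle point has a C6-C2 distance of 2.20 Å at the transition state. The forecast of 2.50 Å for C6-C2 was 0.30 Å too long. On the oxygen side, the reactant has C7-O10 of length 1.45 Å in the path's first minimum. The saddle point has C7-O10 measuring 2.09 Å at the transition state. The guess of 2.40 Å for C7-O10 lay 0.31 Å too long. The potential imitates ωB97M-V in def2-TZVPD. A shift fitted to DFT on steps of this kind lowered the energy of the saddle point by three tenths of a kcal/mol.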